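Every bond stays in place through this step, and the start and the end carry the same drawing. Only the rings turn, about a single bond. I take the first drawing: `O=C(O)c1ccc(-n2c[c:5](/C=N/Nc3ccc(F)cc3)[c:7](-[c:2]3[c:4]([F:3])cc(F)c[cH:6]3)[n:1]2)cc1`. I see a five-membered ring with a pair of adjacent nitrogens. The outer nitrogen carries a benzene ring with a carboxylic acid at its far end. A chain leaves C5 and runs through a carbon-nitrogen double bond and a further nitrogen to a fluorinated benzene ring. C7 holds the benzene ring that starts at C2, and another fluorine stands opposite C2 there.

Now the other drawing: `Cc1c(C)[cH:10][c:11]2c(nc(O)[n:13][c:8]2-[c:12]2[c:15]([F:9])ccc[cH:16]2)c1C#N`. C8 sits in a six-membered ring with a pair of nitrogens and a hydroxyl group between them. That ring is fused to a benzene ring carrying a pair of methyl groups and a nitrile. C12 starts a benzene ring with a single fluorine.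

Both drawings join a fluorinated benzene ring to a nitrogen-containing ring. The partner ring is where they part: five-membered and unfused in the first drawing, six-membered and fused in the second. In each the step is a biaryl-type turn through the plane.

Before I read any energy, I fix the terms. Read each energy as a gas-phase electronic energy and each barrier as the height above the first minimum. OrbMol v2 is a neural network potential trained on ωB97M-V/def2-TZVPD energies and forces; each barrier comes from one starting conformer only. One saddle point was located for each; other ways were not computed.

I walk around the first axis. Of the four atoms beside the axis of compound P, C5 bears an alkene or imine carbon, N1 is bare, C4 bears a fluorine and C6 bears a hydrogen. Which atoms meet during the turn? In the flat form of compound P C4 lines up with N1, and C6 with C5. Now I follow the angle. At the transition state the twist of one ring against the other of compound P comes to 9°; it is about 50° in the first minimum and about 55° in the second minimum. F3···N1 of compound P at 2.62 Å is the closest contact on its side at the transition state. The calculation gives a barrier of 4.9 kcal/mol for compound P. 0.2 kcal/mol parts the two ends of compound P, which count as level.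

I repeat the walk on the second drawing. Around C8-C12 of compound Q, C15 bears a fluorine, C16 bears a hydrogen, C11 belongs to a fused ring and N13 is bare. Going through the plane brings C11 of compound Q past C16 and N13 past C15. I track the rings through the turn. The angle between the two ring planes of compound Q moves from about 60° through 4° at the transition state to about 60°. At the transition state the torsion angle C11-C8-C12-C15 of compound Q comes to 175°. Then I check the bond itself and the angle beside it. C8-C12 of compound Q goes from 1.49 Å in the first minimum to 1.50 Å at the transition state and to 1.49 Å in the second minimum. The angle C11-C8-C12 of compound Q is 121° in the first minimum, 128° at the transition state and 121° in the second minimum. I look for the contacts on each side. H10···H16 of compound Q closes to 1.61 Å at the transition state. N13···F9 of compound Q closes to 2.50 Å at the transition state. I write down a barrier of 12.6 kcal/mol for compound Q. 0.0 kcal/mol parts the two ends of compound Q, which count as level.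

I set the pair side by side. Which barrier is the higher one? Compound Q has the higher barrier, 7.7 kcal/mol above that of compound P. These are different molecules, so a gap between them need not come from the axis or ring alone.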